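`CC/[CH:3]=[CH:2]/[CH2:9][O:1][C:6](C(Cl)(Cl)Cl)=[NH:7]`

The ring of six reacting atoms at the saddle point runs N7, C6, O1, C9, C2, C3 and back to N7, a chair, and it belongs to this step: `CC/[CH:3]=[CH:2]/[CH2:9][O:1][C:6](C(Cl)(Cl)Cl)=[NH:7]>>CC[C@@H:3]([CH:2]=[CH2:9])[NH:7][C:6](C(Cl)(Cl)Cl)=[O:1]`.

As drawn, from left to right, this step is a [3,3]-sigmatropic rearrangement of an allylic imidate to an amide (the Overman type).

Reading the left side: C9 is a methylene carrying O1, O1 sits on C6, and C6 is double-bonded to N7 and also carries the trichloromethyl group. C2 and C3 share the carbon-carbon double bond, with the ethyl group on C3. Reading the right side: N7 now sits on C3, and O1 has left C9. So N7-C3 forms and O1-C9 breaks. C6-O1 rises to a double bond and N7-C6 drops to a single bond. C9-C2 rises to a double bond and C2-C3 drops to a single bond.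

I need to keep straight where the geometries come from. The saddle point and the minima on both sides were optimised at B3LYP-D3(BJ)/def2-SVP in gas phase. Every other level in these notes is a single point on those geometries. Open questions for later: what does each other level do to the barrier of this saddle point? How high is the barrier at each level? What reaction energy comes with each? What follows is electronic energy at B3LYP-D3(BJ)/def2-SVP in the gas phase, with each barrier counted from the reactant at its lowest located minimum, wherever nothing else is named.

Shifts come first, with the levels taken by name. Same basis set, one name along: set against B3LYP-D3(BJ)/def2-SVP, B3LYP/def2-SVP//B3LYP-D3(BJ)/def2-SVP raises the barrier, counted from the reactant at its lowest located minimum, by 4.4 kcal/mol; both barriers are in electronic energy in the gas phase. Same functional name, next basis set: set against B3LYP-D3(BJ)/def2-SVP, B3LYP-D3(BJ)/def2-TZVP//B3LYP-D3(BJ)/def2-SVP lowers the barrier, counted from the reactant at its lowest located minimum, by 1.2 kcal/mol; both barriers are in electronic energy in the gas phase. Then a different functional on that same basis set: set against B3LYP-D3(BJ)/def2-SVP, M06-2X/def2-TZVP//B3LYP-D3(BJ)/def2-SVP raises the barrier, counted from the reactant at its lowest located minimum, by 7.5 kcal/mol; both barriers are in electronic energy in the gas phase. And one more functional on that basis set: set against B3LYP-D3(BJ)/def2-SVP, ωB97M-V/def2-TZVP//B3LYP-D3(BJ)/def2-SVP raises the barrier, counted from the reactant at its lowest located minimum, by 5.4 kcal/mol; both barriers are in electronic energy in the gas phase.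

Those were differences. Now the barriers themselves, in that same order of levels. With the saddle point and the minima on both sides kept as optimised at B3LYP-D3(BJ)/def2-SVP, the barrier in electronic energy above the reactant at its lowest located minimum in the gas phase comes to 28.7 kcal/mol at B3LYP-D3(BJ)/def2-SVP, 33.1 kcal/mol at B3LYP/def2-SVP, 27.5 kcal/mol at B3LYP-D3(BJ)/def2-TZVP, 36.2 kcal/mol at M06-2X/def2-TZVP and 34.1 kcal/mol at ωB97M-V/def2-TZVP.

Last, the two ends of the path, the imidate on the left and the amide on the right, again level by level. For the step as drawn, the calculation gives a -20.8 kcal/mol reaction energy between the reactant and the product, each at its lowest located minimum, in electronic energy at B3LYP-D3(BJ)/def2-SVP in the gas phase. Next on my list comes a -17.8 kcal/mol reaction energy between the reactant and the product, each at its lowest located minimum, in electronic energy at B3LYP/def2-SVP//B3LYP-D3(BJ)/def2-SVP in the gas phase. The entry for the other basis set is a -18.3 kcal/mol reaction energy between the reactant and the product, each at its lowest located minimum, in electronic energy at B3LYP-D3(BJ)/def2-TZVP//B3LYP-D3(BJ)/def2-SVP in the gas phase. The two remaining entries are a -16.8 kcal/mol reaction energy between the reactant and the product, each at its lowest located minimum, in electronic energy at M06-2X/def2-TZVP//B3LYP-D3(BJ)/def2-SVP in the gas phase and a -18.0 kcal/mol reaction energy between the reactant and the product, each at its lowest located minimum, in electronic energy at ωB97M-V/def2-TZVP//B3LYP-D3(BJ)/def2-SVP in the gas phase.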